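`C1(NC(NC(C)(C)C)=O)[C@@H](Cc2c(N=1)c[c:5](nc2)[N:4]([CH2:1]CCCO)[C:6](=[O:3])[CH3:2])c1cc(OC)cc(c1)OC`

The ring frame stays the same on both sides of this step. The dimethoxyphenyl group stays, the urea arm stays, and the hydroxybutyl chain stays on N4. No bond forms and no bond breaks. Here is the molecule: `C1(NC(NC(C)(C)C)=O)[C@@H](Cc2c(N=1)c[c:5](nc2)[N:4]([CH2:1]CCCO)[C:6](=[O:3])[CH3:2])c1cc(OC)cc(c1)OC`. I read the moving part off the drawing. C6-N4 joins the acetyl carbon to the amide nitrogen. The motion is a rotation about the bond from carbon to nitrogen in an N-aryl amide. N4 holds the chain through C1 and the fused pyridine ring through C5, and C6 holds O3 and the methyl carbon C2. A neural network potential named OrbMol v2 gave both energies and geometries. I set the forecast down before I open the result.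

The forecaster read the moving bond as the link between acetyl carbon C6 and amide nitrogen N4, and reasoned that turning it broke the donation of the nitrogen lone pair into the carbonyl. The aryl ring already competed for that lone pair, and it was electron-poor, with its ring nitrogen beside C5, which pointed to weaker amide resonance and a barrier somewhat under that of a dialkyl amide. The top of the barrier was pictured as the form with the lone pair in the carbonyl plane, where the axis lost its partial double-bond character and stretched toward a single bond between an acyl carbon and a pyramidal nitrogen. The energy difference between the ends seemed a closer call. In the starting form the ring lay beside O3, fairly flat, with a weak contact between its ortho hydrogen and the oxygen, while C1 sat near the methyl carbon C2. In the final form the ring sat beside C2 and had to twist, yet that removed the repulsion between ring electrons and oxygen lone pairs, a preference that the ring nitrogen and the oxygen contact largely offset. The forecaster committed to a near balance with the final form slightly lower, and noted that the flexible hydroxyl chain added noise.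

Now I open the calculation. I follow the atoms around N4 first. C5 and C1 trade places: C5 is on the side of O3 in the starting form, C1 in the final form. The torsion angle O3-C6-N4-C1 runs from about 170° through 78° at the top of the barrier to about 5°. At the top of the barrier the dihedral angle O3-C6-N4-C5 comes to -77°; it is about 0° in the starting form and about -170° in the final form. C5-N4 turns as well on the way. At the top of the barrier C5 and C1 straddle the carbonyl plane and lean toward O3. Next I read the bonds at C6. At the top of the barrier C6-N4 stands at 1.44 Å; it is 1.38 Å in the starting form and 1.38 Å in the final form. C6-O3 is 1.21 Å in the starting form, 1.20 Å at the top of the barrier and 1.22 Å in the final form. C6-C2 is 1.50 Å at the top of the barrier, against 1.52 Å in the starting form and 1.51 Å in the final form. Then I count around the nitrogen. The sum of the three bond angles at N4 goes from 360° in the starting form to about 355° at the top of the barrier and to 360° in the final form. Only one of the two ways over the top was calculated. I stay on the path I have. The potential aims to copy ωB97M-V/def2-TZVPD. Now I turn to the energies. Counting starts at the starting form, in gas-phase electronic energy. The path holds a climb of 11.2 kcal/mol to the saddle point and a return barrier of 12.6 kcal/mol. The path began from one starting conformer. The second minimum sits 1.4 kcal/mol below the first. I set the forecast beside these figures. The guess of 15.0 kcal/mol for the barrier turned out 3.8 kcal/mol too high. The guess for end minus start, -0.5 kcal/mol, came out 0.9 kcal/mol too high. The forecast of 1.44 Å for the axis at the saddle point met the computed value.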